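`c1c(cc2c(C(NCC2)=O)c1)C([NH:2][C@@H:6]1[CH2:1][CH2:7][C@H:4]([CH2:8]OC)[CH2:5][CH2:3]1)=O`

The ring C4-C5-C3-C6-C1-C7 is what moves. I draw the whole molecule: `c1c(cc2c(C(NCC2)=O)c1)C([NH:2][C@@H:6]1[CH2:1][CH2:7][C@H:4]([CH2:8]OC)[CH2:5][CH2:3]1)=O`. Behind both geometries and energies stands OrbMol v2, a neural network potential. I trace the ring first. C4 carries C8, a methylene bearing a methoxy group. C6, across the ring, carries N2, an amide nitrogen. That amide leads through its carbonyl to a benzene ring fused to a lactam. The remaining ring atoms, C5, C3, C1 and C7, are bare methylenes. No bond forms or breaks: this is a cyclohexane ring moving out of its chair. I ask myself three things. Where do C8 and N2 stand at the start? What shape does the ring reach at the end of this step? What does the step cost? I take the substituents first. C8 on C4 is equatorial and N2 on C6 is axial in the starting chair. Whether this chair is the lower of the two was not computed. Now I follow the ring. The ring starts as a chair and finishes as a twist-boat. The ring's puckering amplitude goes from 0.56 Å in the chair to 0.58 Å at the transition state and to 0.78 Å in the twist-boat. The potential aims to copy ωB97M-V with def2-TZVPD. Then I turn to the energies. The zero is the first minimum, in gas-phase electronic energy. I find an 11.5 kcal/mol barrier. The path was followed from one starting conformer. The step ends 6.2 kcal/mol above its start. I note 5.3 kcal/mol for the reverse step. The other chair lies beyond this step and was not computed.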